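`OC/[CH:4]=[CH:5]/COC/[CH:3]=[CH:1]/[CH:6]=[CH2:7]`

Start with the bonds you have to make, C7-C4 and C3-C5, and read them off `OC/[CH:4]=[CH:5]/COC/[CH:3]=[CH:1]/[CH:6]=[CH2:7]>>OC[C@@H:4]1[CH2:7][CH:6]=[CH:1][C@@H:3]2COC[C@H:5]21`. The step drawn here, read from left to right, is an intramolecular Diels-Alder reaction. What is the molecule on the left? It is an open chain with an ether oxygen in the middle. On one side of that oxygen a methylene group leads to C3, and C3, C1, C6 and C7 make up a diene with a methylene end at C7. On the other side a second methylene group leads to C5, which is double-bonded to C4. And the molecule on the right? It has two fused rings that share the new bond C3-C5. One ring has six members: C3, C1, C6, C7, C4 and C5. The other has five: C3, C5, the two methylene groups and the oxygen. Which bonds are gone? Three double bonds: C1-C3, C7-C6 and C4-C5 each drop to a single bond, and C6-C1 rises to a double bond. What sits at the reacting atoms? C4 carries a hydroxymethyl group and one hydrogen, C7 bears two hydrogens, and C3 and C5 bear one hydrogen each. Both levels are run on one set of geometries, from B3LYP-D3(BJ)/def2-SVP; the energies are electronic, in the gas phase; by reaction energy is meant the difference between the reactant and the product, each at its lowest located minimum. For this step the calculation gives a reaction energy of -27.1 kcal/mol at B3LYP/def2-SVP and of -32.5 kcal/mol at B3LYP-D3(BJ)/def2-SVP: the reaction energy shifts by -5.4 kcal/mol. Within the class, over 360 counted steps, the median shift is -5.7 kcal/mol and eight of ten fall between -7.7 kcal/mol and -2.5 kcal/mol; among those counted, this step lies inside that span. As to a further step of the class, the estimate of the reaction energy at B3LYP-D3(BJ)/def2-SVP is the value at B3LYP/def2-SVP less 5.7 kcal/mol; 3.2 kcal/mol is the margin, as far as that span reaches from the median; the margin tells how well the one level can stand in for the other in this class, not how accurate either is. This step by the rule: -27.1 kcal/mol less 5.7 kcal/mol comes to -32.8 kcal/mol; the calculation at B3LYP-D3(BJ)/def2-SVP has -32.5 kcal/mol, a gap of 0.3 kcal/mol, inside the margin.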